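Two bonds have to change in `O(C)C(=O)c1[c:9](c(=O)n(nc1C(F)(F)F)-c1ccc(cc1)F)[O-:1].[Br:5][CH2:6]c1ccc(F)cc1>>c1cc([CH2:6][O:1][c:9]2c(=O)n(nc(c2C(OC)=O)C(F)(F)F)-c2ccc(cc2)F)ccc1F.[Br-:5]`: O1-C6 forms and C6-Br5 breaks. The step is a halide displacement at carbon by an aryloxide.

The drawing settles what surrounds each reacting atom. O1 carries the formal negative charge of the substrate and is bonded to the ring carbon C9. One ring neighbour of C9 is the carbonyl carbon, and the other bears the ester group. The ring of the substrate holds six atoms, two of them nitrogen. One of these nitrogens carries a fluorophenyl group, and the trifluoromethyl group stands on the ring carbon next to the one bearing the ester. C6 is a methylene carbon, bonded to Br5 and to a benzene ring with fluorine para to it. In the products O1 is an ether oxygen bonded to both C9 and C6, and Br5 is a bromide ion.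

What, then, do the two bonds look like between these drawn extremes? For comparison, the computation shows C6-Br5 at 1.98 Å at the path's reactant end and an O1-C6 distance of 1.47 Å at the path's product end. The transition state has lengths of 1.90 Å for O1-C6 and 2.68 Å for C6-Br5 at the saddle point.

How far has each bond changed there? In what comes next, charges and Wiberg bond orders are those of GFN2-xTB. The two bonds that the drawing names stand at an O1-C6 bond order of 0.39 at the transition state and a C6-Br5 bond order of 0.36. And what of C9-O1, drawn as a single bond on both sides? This bond shows a C9-O1 bond order of 1.35.

Which partner gives electrons? In the calculation, the substrate has given up charge at the transition state, and the fluorobenzyl bromide has taken up charge at the transition state.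

One question remains: how high does the barrier lie? For the energy, the scale is gas-phase electronic energy, from the complex of the two partners, where nothing else is named. The geometries and energies rest on the neural network potential OrbMol v2. The calculation assigns this step a barrier of 22.2 kcal/mol. The path was followed from a single initial conformer. The potential aims to copy ωB97M-V in def2-TZVPD.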